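`CC(C)[N:8]=[N+:7]=[N-:3].C[C:1]#[C:6]Br`

Two new bonds have to be made, N8-C1 and N3-C6, and no bond of the starting molecules breaks outright: N8 at one end of the azide closes onto C1 of the alkyne, and N3 at the other end closes onto C6 in the same step. Three existing bonds remain and change in character: C1-C6 is a triple bond in the alkyne and a ring bond in the product, and N8-N7 and N7-N3 are double bonds in the azide and ring bonds in the product. The whole change is written `CC(C)[N:8]=[N+:7]=[N-:3].C[C:1]#[C:6]Br>>CC(C)[n:8]1[n:7][n:3][c:6](Br)[c:1]1C`. The azide is `CC(C)[N:8]=[N+:7]=[N-:3]`, a chain of three nitrogen atoms in the order N8, N7, N3. As drawn, N7 carries a positive formal charge, N3 a negative one, and N8 none. N8 bears an isopropyl group, attached through the carbon that carries the two methyl groups, while N3 has no substituent. The alkyne is `C[C:1]#[C:6]Br`, and its two triply bonded carbons are C1 and C6. C1 bears a methyl group and C6 bears a bromine atom, so the two alkyne carbons differ in their substituents. The product `C[c:1]1[c:6](Br)[n:3][n:7][n:8]1C(C)C` is a triazole, a five-membered ring of three nitrogen atoms and two carbon atoms. Going round this ring, the atoms run N8, N7, N3, C6, C1 and back to N8. The isopropyl group stays on N8 and the methyl group stays on C1, so these two groups stand on neighbouring ring atoms. The bromine atom stays on C6, the ring neighbour of N3. N7 and N3 carry no substituent in the product, so three of the five ring atoms bear a group.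
This reaction's class has a card, which rests on 56 reactions of our own computing; each is, as drawn, a 1,3-dipolar cycloaddition of an azide to an alkyne, and has a path that joins its two ends; all of them pair an azide with an internal alkyne or ethyne. At ωB97M-V/def2-TZVP//B3LYP-D3(BJ)/def2-SVP in the gas phase, all energies are electronic; a barrier counts from the separated molecules. The card's barriers have a median of 20.0 kcal/mol; eight of ten lie between 15.1 kcal/mol and 21.6 kcal/mol. Tried on its own members, each left out in turn, the median of the others misses the calculated barrier by 2.0 kcal/mol on the mean; 75% of these estimates lie within two kcal/mol. For this reaction the estimate, the median of the other members, is 19.9 kcal/mol. Calculated, the barrier is 21.1 kcal/mol. This barrier lies inside the span in which eight of ten of the card's barriers lie. The estimate came out 1.2 kcal/mol too low, a miss smaller than the card's mean error of 2.0 kcal/mol. At the saddle point, for N8-C1 eight of ten of the card's reactions have 2.15 Å to 2.30 Å, the card estimates 2.23 Å, and the calculation gives 2.22 Å; for N3-C6 eight of ten of the card's reactions have 2.12 Å to 2.25 Å, the card estimates 2.16 Å, and the calculation gives 2.21 Å. By how far its bonds have changed, this is an early transition state.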